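`O=[C:2]1[CH2:6]/[C:5](=C/Cc2ccccc2)[O:4]1>>O=[C:2]=[CH2:6].C(Cc1ccccc1)=[C:5]=[O:4]`

`O=[C:2]1[CH2:6]/[C:5](=C/OC(F)(F)F)[O:4]1>>O=[C:2]=[CH2:6].FC(F)(F)OC=[C:5]=[O:4]`

Read from left to right, both reactions drawn here are of one class: each is a [2+2] cycloreversion of a 4-alkylidene beta-lactone to two ketenes.

One group is swapped between the two starting materials: the benzyl member carries a benzyl group where the trifluoromethoxy member carries a trifluoromethoxy group. The rest of the two drawings is identical. Each starting material is a four-membered lactone ring made of C2, C6, C5 and O4. C2 is the carbonyl carbon, C6 is a ring methylene, and O4 is the ring oxygen that links C2 to C5. C5 carries a double bond out of the ring to a carbon with one hydrogen, and that outer carbon holds the changed group. The group sits next to C5, a reacting atom. In both members the ring comes apart on two opposite sides: C6-C5 breaks and C2-O4 breaks, and no new bond forms between separate atoms. C6-C2 rises to a double bond, and O4-C5 rises to a double bond. The outer double bond at C5 stays as drawn. C2 and C6 leave as the parent ketene, the same molecule in both members. C5 and O4 leave as a substituted ketene: benzylketene in the benzyl member, trifluoromethoxyketene in the trifluoromethoxy member.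

The geometries come from the gas phase for both media; which barrier is the lower is said only for gaps over 1.0 kcal/mol; for either member a barrier is the height above the reactant at its lowest located minimum; every barrier below is an electronic energy at B3LYP-D3(BJ)/def2-SVP.

The benzyl member's barrier stands at 48.3 kcal/mol and the trifluoromethoxy member's at 46.5 kcal/mol in the gas phase; between the two lies a gap of 1.8 kcal/mol, the trifluoromethoxy member being the lower.

In a conductor-like polarizable continuum model of toluene the calculation gives 45.4 kcal/mol for the benzyl member and 42.5 kcal/mol for the trifluoromethoxy member; the trifluoromethoxy member's is the lower by 2.9 kcal/mol.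

Set against the gas phase, the conductor-like model of toluene moves the benzyl member's barrier by -2.9 kcal/mol and the trifluoromethoxy member's by -4.0 kcal/mol; taken as the trifluoromethoxy member's barrier less the benzyl member's, the gap is -1.8 kcal/mol in the gas phase and -2.9 kcal/mol in the conductor-like model of toluene, a move of 1.1 kcal/mol.

With 39 pairs of 40 reactions of this class counted, the same change of medium moves a barrier by 2.6 kcal/mol in the median and a pair's gap by 0.6 kcal/mol, sizes without sign; eight of ten gaps move by 1.0 kcal/mol or less; 25 of the pairs have a gap that is called in the gas phase: in the conductor-like model of toluene the order is kept in 25 of these, turned round in none and too close to call in none; this pair is among those counted.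

Turning to a further pair of the class, the gap in the conductor-like model of toluene is estimated as the gap in the gas phase, plus or minus 1.0 kcal/mol in eight cases of ten; a barrier by itself moves by 2.6 kcal/mol in the median, at least twice as far as a gap (0.6 kcal/mol); none of these numbers says how accurate the continuum model is.

This pair's own move of the gap, 1.1 kcal/mol, lies beyond the 1.0 kcal/mol that covers eight cases of ten; and the order stands: the lower barrier is the trifluoromethoxy member's in the gas phase and in the conductor-like model of toluene.

How often such an estimate holds was counted on some computed cases of the class; for further cases it may hold less often.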